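A: Start with what is drawn. The reactant `C1C[C:7]12C[O:8][CH2:3]2` is a spiro compound: C7 is the shared atom of a three-membered carbon ring and a four-membered ring that holds O8. C3 is a methylene carbon of the four-membered ring, bonded to C7, to O8 and to H3.

B: And the product?

A: `C1C[CH:7]1C[O+:8]=[CH-:3]`. C7-C3 breaks, so the four-membered ring opens. C3-H3 breaks and C7-H3 forms, so the hydrogen moves from C3 to its neighbour C7. C3 is left with O8 and one hydrogen as its only partners, and it is drawn with a negative formal charge beside a positive one on O8. The three-membered carbon ring stays as it is.

B: So the reacting atoms are C7, C3 and H3, a ring of three atoms at the transition state. What would one expect from the drawing alone?

A: The forecaster reasoned that the step is the reverse of an insertion of a divalent carbon into a carbon-hydrogen bond. It reasoned that such an insertion should cost next to nothing, so the forward barrier should lie close to the energy of a product that it expected to sit high. From that the forecaster inferred that the transition state would be late.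

B: And the sequence?

A: The forecaster pictured the reverse as hydrogen transfer followed by ring closure. Forward, the ring bond should therefore give way and the hydrogen should swing over afterwards, which would give a path in two stages over one saddle point.

B: Then follow the path. Conventions, please.

A: For the energies, the level is B3LYP-D3(BJ)/def2-SVP in the gas phase and the energies are given in electronic energy, unless something else is named; a barrier is counted from the minimum at the reactant end of the path. For the bonds, by bond order is meant the Wiberg bond order in the IAO basis, by charge the IAO charge.

B: Where do the three atoms stand near the start of the stretch?

A: Look at the distance from H3 to C7 and at the ring bond: 5% into the stretch of the path in which the bonds change, the electronic energy at B3LYP-D3(BJ)/def2-SVP in the gas phase stands at 59.2 kcal/mol above the minimum at the reactant end of the path; C7-H3 is 1.95 Å long (bond order 0.02), C3-H3 is 1.10 Å long (0.92), C7-C3 is 1.98 Å long (0.86).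

B: Next I would want the top. Where is it?

A: The calculation puts it so: the transition state lies at 37% of the stretch of the path in which the bonds change. On its character, the blind forecast that the transition state would be late does not hold: judged by how far the bond changes have come, the transition state is central.

B: How high?

A: The calculation gives a barrier of 86.0 kcal/mol in electronic energy above the minimum at the reactant end of the path at B3LYP-D3(BJ)/def2-SVP in the gas phase. With the second functional on the same geometry it gives a barrier of 86.5 kcal/mol in electronic energy above the minimum at the reactant end of the path at ωB97M-V/def2-TZVP//B3LYP-D3(BJ)/def2-SVP in the gas phase.

B: Against the guess?

A: On the height, the blind forecast of 62.0 kcal/mol for the barrier in electronic energy above the minimum at the reactant end of the path at B3LYP-D3(BJ)/def2-SVP in the gas phase came out 24.0 kcal/mol too low.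

B: Now past the top. What is there to look at?

A: Which carbon holds H3, and what is left of the ring bond: 51% into the stretch of the path in which the bonds change, the electronic energy at B3LYP-D3(BJ)/def2-SVP in the gas phase stands at 83.7 kcal/mol above the minimum at the reactant end of the path; C7-H3 is 1.17 Å long (bond order 0.65), C3-H3 is 1.46 Å long (0.28), C7-C3 is 2.16 Å long (0.31).

B: Do the three bonds have separate midpoints along the stretch?

A: The calculation locates them: C7-C3 is half changed at 37% of the stretch of the path in which the bonds change, C3-H3 is half changed at 38% of that stretch, and C7-H3 is half changed at 39% of that stretch.

B: What does that make of the sequence?

A: On the sequence, the blind forecast that C7-C3 would change before C7-H3 along the path stays open: the calculation does not settle it.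

B: And the number of stages?

A: On that, the forecast that the path would run in two stages does not hold: along the path the bonds change in one stage.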